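`CC[C:2](/[CH:5]=[CH:4]\[CH:7]=[CH2:1])=[CH2:6]>>CC[C:2]1=[CH:5][CH:4]=[CH:7][CH2:1][CH2:6]1`

`FC(F)(F)[C:2](/[CH:5]=[CH:4]\[CH:7]=[CH2:1])=[CH2:6]>>FC(F)(F)[C:2]1=[CH:5][CH:4]=[CH:7][CH2:1][CH2:6]1`

Taken from left to right as drawn, the one reaction is a 6 pi electrocyclic ring closure and so is the other.

One group separates the two drawings: the ethyl member carries an ethyl group on C2, and the trifluoromethyl member carries a trifluoromethyl group on that atom. The rest of the carbon skeleton is the same, so one description serves for both. On the left-hand side of each stands an open chain of six carbons with three double bonds, running from the methylene end C6 through C2, C5, C4 and C7 to the methylene end C1. On the right-hand side stands a six-membered ring with two double bonds. The right-hand side has one bond that the left-hand side lacks: C1-C6, the new bond between the two chain ends. C1-C7 drops to a single bond, C4-C5 drops to a single bond, and C2-C6 drops to a single bond. C7-C4 rises to a double bond, and C5-C2 rises to a double bond. On the left-hand side the changed group sits on C2, an atom whose bonds change. On the right-hand side it sits on that same atom, now a ring atom, directly next to C6, one end of the new bond.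

Only the level changes; the reaction energies stay electronic and in the gas phase; a reaction energy is, for both members, the difference between the reactant and the product, each at its lowest located minimum, left-hand side subtracted from right-hand side; a difference of 1.0 kcal/mol or less is too close to call; above that, the lower reaction energy is the more negative or less positive one; structures are not part of the comparison: reactants and products are those optimised at B3LYP-D3(BJ)/def2-SVP for both levels.

The reaction energies at B3LYP/def2-SVP are -19.9 kcal/mol (the ethyl member) and -22.0 kcal/mol (the trifluoromethyl member): a difference of 2.1 kcal/mol, and the trifluoromethyl member lies lower.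

The ethyl member has a reaction energy of -20.9 kcal/mol at B3LYP-D3(BJ)/def2-SVP, the trifluoromethyl member one of -23.1 kcal/mol: a difference of 2.2 kcal/mol, and the trifluoromethyl member lies lower.

The difference, the trifluoromethyl member's reaction energy less the ethyl member's, is itself a reaction energy: that of a formal exchange, the trifluoromethyl member's reaction run forwards and the ethyl member's run backwards.

Between B3LYP/def2-SVP and B3LYP-D3(BJ)/def2-SVP the shifts in reaction energy are -1.0 kcal/mol for the ethyl member, -1.1 kcal/mol for the trifluoromethyl member; the difference reads -2.1 kcal/mol at B3LYP/def2-SVP and -2.2 kcal/mol at B3LYP-D3(BJ)/def2-SVP and so changes by 0.1 kcal/mol.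

From 88 reactions of this class 108 pairs were formed and counted: this change of level shifts a reaction energy by 1.0 kcal/mol and the difference within a pair by 0.4 kcal/mol, median sizes; in eight pairs out of ten the difference changes by at most 1.0 kcal/mol; a lower member is named at B3LYP/def2-SVP in 78 pairs; at B3LYP-D3(BJ)/def2-SVP that member stays lower in 75, gives way in none, and the call is too close in 3; this pair is part of that count.

If the pair is a new one of this class, carry the difference at B3LYP/def2-SVP over unchanged; eight times out of ten the difference at B3LYP-D3(BJ)/def2-SVP lies within 1.0 kcal/mol of that; the ranking is kept in 75 of 78 ranked pairs; single reaction energies are shifted at least twice as much, 1.0 kcal/mol against 0.4 kcal/mol in the median; the accuracy of either level is not what these counts test.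

This pair's own difference changes by 0.1 kcal/mol between the two settings, within the rule's 1.0 kcal/mol; the trifluoromethyl member stays the lower member, at B3LYP/def2-SVP and at B3LYP-D3(BJ)/def2-SVP.

How often such an estimate holds was counted on some computed cases of the class; for further cases it may hold less often.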